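Question: follow the fragmentation of `C[C@H](N)[C@@](C)(N)C=O` into `C/C=C(/C)N` and `NC=O` along its computed path, and say where the transition state lies, in what order the bonds change and how high the barrier is.

Answer. Start with the bonds, read from the labelled reaction `C[C@H:5]([NH2:6])[C@@:8](C)(N)[CH:7]=O>>C/[CH:5]=[C:8](/C)N.O=[CH:7][NH2:6]`. N6-C7 forms. C8-C7 breaks. C5-N6 breaks as well. C8-C5, drawn single in the reactant, rises to a double bond in the enamine product. In the reactant, C5 carries a methyl group, a hydrogen and the amino nitrogen N6. Its neighbour C8 carries a methyl group, an amino group of its own and the aldehyde carbon C7. The nitrogen N6 therefore leaves C5 and ends on C7, while C7 leaves C8 and takes its oxygen and its hydrogen along; what departs is the amide `O=[CH:7][NH2:6]`. The carbon chain that remains is `C/[CH:5]=[C:8](/C)N`. The four reacting atoms C5, N6, C7 and C8 form a ring of four atoms at the transition state.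

Three things are open. Where on the path does the transition state lie? Does the new bond to nitrogen change before or after the carbon-carbon bond gives way? How high is the barrier?

Two conventions are needed to read the path. For the bonds, by bond order is meant the Wiberg bond order in the IAO basis, by charge the IAO charge. For the energies, energies are given in electronic energy at B3LYP-D3(BJ)/def2-SVP in the gas phase, unless something else is named, and a barrier is counted from the minimum at the reactant end of the path.

Now the path, from the reactant end. The thing to look at is the distance between the nitrogen and the aldehyde carbon, set beside the two bonds that have to go: at 25% of the stretch of the path in which the bonds change the electronic energy at B3LYP-D3(BJ)/def2-SVP in the gas phase is 24.6 kcal/mol above the minimum at the reactant end of the path, with N6-C7 at 1.76 Å (bond order 0.48), C8-C7 at 1.59 Å (0.86), C5-N6 at 1.57 Å (0.93).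

Next, where is the top? In the calculation, the transition state comes at 53% of the stretch of the path in which the bonds change. The same three bonds are the ones to inspect there: at 53% of the stretch of the path in which the bonds change the electronic energy at B3LYP-D3(BJ)/def2-SVP in the gas phase is 54.3 kcal/mol above the minimum at the reactant end of the path, with N6-C7 at 1.54 Å (bond order 0.83), C8-C7 at 1.80 Å (0.58), C5-N6 at 2.03 Å (0.41). As to its character, judged by how far the bond changes have come, the transition state is central.

The second question concerns the sequence of the nitrogen-carbon bond and the carbon-carbon bond at the aldehyde carbon. On this, along the path N6-C7 changes before C8-C7. Each of the two has its own mark on the path: N6-C7 reaches half of its change at 37% of the stretch of the path in which the bonds change, and C8-C7 reaches half of its change at 58% of that stretch. Is there any stop between them, an intermediate in which the nitrogen is held by both carbons? The computed profile settles it: the path has a single stage.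

The third question is the height. The optimised saddle point corresponds to a 54.3 kcal/mol barrier in electronic energy above the minimum at the reactant end of the path at B3LYP-D3(BJ)/def2-SVP in the gas phase. A single-point energy on the same geometries yields a 59.5 kcal/mol barrier in electronic energy above the minimum at the reactant end of the path at ωB97M-V/def2-TZVP//B3LYP-D3(BJ)/def2-SVP in the gas phase.

What remains is the product end, and the three bonds are again the thing to look at: at 97% of the stretch of the path in which the bonds change the electronic energy at B3LYP-D3(BJ)/def2-SVP in the gas phase is 12.2 kcal/mol above the minimum at the reactant end of the path, with N6-C7 at 1.41 Å (bond order 1.09), C8-C7 at 2.53 Å (0.04), C5-N6 at 2.60 Å (0.01).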